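The forecaster could see two drawn structures, the list of bonds that change, and the method that was going to be used. It could see no energy, no length and no charge from the calculation. That is about what a chemist has when sketching a step on the back of an envelope.

The starting material is `[H]/N=C1\OCC=C1N`, with its reacting atoms labelled in `[H]/N=[C:2]1\[O:1]C[CH:8]=[C:3]1N`. It is a five-membered ring. O1 is bonded to C2, which carries the imine nitrogen outside the ring. C2 is bonded to C3, which carries the amino group, and C3 is drawn with a double bond to C8. A methylene carbon links C8 back to O1. The product is `N=[C:2]=[C:3](N)[CH:8]1C[O:1]1`. Here C2-O1 breaks and C8-O1 forms, so O1 now sits in a three-membered ring with C8 and the methylene carbon. In the drawings C3-C8 drops to a single bond and C2-C3 rises to a double bond. The four reacting atoms O1, C2, C3 and C8 make up the ring of the transition state.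

The forecaster pictured the oxygen walking from one end of a three-carbon unit to the other. It reasoned that such a shift would get no help from smooth cyclic delocalisation, so the saddle point should sit high. The forecaster argued that the step would give up a stable ring for a cumulated unit and a small ether ring. It thought that the lone pair of the amino group on C3 would give some relief, but that this relief should not offset the penalty. The forecaster assumed that the product would lie well above the reactant, so the transition state should look like the product. On the geometry it expected the old bond at C2 to be much stretched and the new bond at C8 to be already rather short. The forecaster judged that the forming bond should be the shorter of the two and that the saddle point would be late.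

Now to the computed structure, geometry ahead of energy. In the ring as it starts out, the calculation has C2-O1 measuring 1.36 Å at the reactant end of the path. At the saddle point the optimised structure shows C2-O1 measuring 2.23 Å at the transition state. For this breaking bond, the forecast of 2.05 Å for C2-O1 is 0.18 Å shorter than the calculated value. The other contact of the oxygen is the one to C8, and there the calculation finds C8-O1 measuring 2.01 Å. The forecast of 1.95 Å for C8-O1 is 0.06 Å shorter than the calculated value and counts as a hit. In the finished three-membered ring the same contact appears as C8-O1 measuring 1.42 Å at the product end of the path.

Lengths alone do not tell how much bonding is left, and bond orders and charges speak to that; charges are IAO charges and bond orders are Wiberg bond orders in the IAO basis. The oxygen keeps a C2-O1 bond order of 0.26 at the transition state and has a C8-O1 bond order of 0.37. Along the carbon chain there is a C3-C8 bond order of 1.34 next to a C2-C3 bond order of 1.35. Counted as progress, C2-O1 stands at 76% of its change in bond order, while C8-O1 stands at 37% of its change in bond order. The migrating atom starts as O1 with a charge of -0.34 e at the reactant end of the path and is found as O1 with a charge of -0.56 e at the transition state. The carbon that receives it goes from C8 with a charge of -0.26 e at the reactant end of the path to C8 with a charge of 0.02 e at the transition state. For the pair of bonds at oxygen, the two forming and breaking bonds have made 57% of their change in bond order on average. Where the saddle point lies along the way: the blind forecast that the transition state would be late does not hold: the transition state is central.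

What remains is the cost of getting there. A word on the convention: what follows is electronic energy at B3LYP-D3(BJ)/def2-SVP in the gas phase wherever nothing else is named, with each barrier counted from the minimum at the reactant end of the path. Between the two ends, the computed path has a reaction energy in electronic energy between the minima at the two ends of the path at B3LYP-D3(BJ)/def2-SVP in the gas phase that comes to 58.8 kcal/mol. The climb to the four-membered saddle point is a barrier in electronic energy above the minimum at the reactant end of the path at B3LYP-D3(BJ)/def2-SVP in the gas phase that comes to 94.0 kcal/mol. Set against that number, the blind forecast of 52.0 kcal/mol for the barrier in electronic energy above the minimum at the reactant end of the path at B3LYP-D3(BJ)/def2-SVP in the gas phase lies 42.0 kcal/mol under the calculated value.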